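`Cl/[CH:3]=[CH:1]/[CH:5]=[CH2:6].O=C(C(F)(F)F)[CH:7]=[CH2:2]`

Six carbons carry every change in this step: C3, C1, C5 and C6 of `Cl/[CH:3]=[CH:1]/[CH:5]=[CH2:6]`, and C7 and C2 of `O=C(C(F)(F)F)[CH:7]=[CH2:2]`. At the saddle point these reacting atoms form a ring of six, and the approach is exo, with the trifluoroacetyl carbonyl group s-cis to the C2-C7 double bond.

What has to happen can be read from the drawn structures. C6-C2 forms and C3-C7 forms, two new bonds that close the product `O=C(C(F)(F)F)[C@@H:7]1[C@@H:3](Cl)[CH:1]=[CH:5][CH2:6][CH2:2]1`. C6-C5 drops to a single bond, C1-C3 drops to a single bond, and C2-C7 drops to a single bond. C5-C1 rises to a double bond. The chlorine stays on C3, and the trifluoroacetyl group stays on C7.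

The structures tell which bonds change; they are silent on what the passage costs. A number for that cost means nothing until its terms are fixed. From where is it counted, in which kind of energy, and with which method? The convention is this: barriers are counted from the separated molecules; unless something else is named they are given in electronic energy, in the gas phase, at B3LYP-D3(BJ)/def2-SVP. That level is also the one at which the saddle point and the minima on both sides were optimised; every other level enters as a single point on those geometries.

How high is the barrier at the geometry's own level? The calculation finds a 6.1 kcal/mol barrier in electronic energy above the separated molecules at B3LYP-D3(BJ)/def2-SVP in the gas phase.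

What comes out of the second level? The answer is a 10.5 kcal/mol barrier in electronic energy above the separated molecules at B3LYP-D3(BJ)/def2-TZVP//B3LYP-D3(BJ)/def2-SVP in the gas phase.

And what does the third level say of the same saddle point? Here the result is a 15.0 kcal/mol barrier in electronic energy above the separated molecules at ωB97X-D/def2-TZVP//B3LYP-D3(BJ)/def2-SVP in the gas phase.

The reaction energy deserves the same questioning, level by level. At the geometry's own level the computed value is a reaction energy of -46.4 kcal/mol in electronic energy between the separate, relaxed molecules of the two sides at B3LYP-D3(BJ)/def2-SVP in the gas phase. The second level yields a reaction energy of -38.5 kcal/mol in electronic energy between the separate, relaxed molecules of the two sides at B3LYP-D3(BJ)/def2-TZVP//B3LYP-D3(BJ)/def2-SVP in the gas phase. The third level returns a reaction energy of -46.0 kcal/mol in electronic energy between the separate, relaxed molecules of the two sides at ωB97X-D/def2-TZVP//B3LYP-D3(BJ)/def2-SVP in the gas phase.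

How far does each single-point barrier stand from that of the geometry's own level? For the second level, in electronic energy in the gas phase, the change from B3LYP-D3(BJ)/def2-SVP to B3LYP-D3(BJ)/def2-TZVP//B3LYP-D3(BJ)/def2-SVP raises the barrier, counted from the separated molecules, by 4.4 kcal/mol. For the third, in electronic energy in the gas phase, the change from B3LYP-D3(BJ)/def2-SVP to ωB97X-D/def2-TZVP//B3LYP-D3(BJ)/def2-SVP raises the barrier, counted from the separated molecules, by 8.9 kcal/mol.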